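The trifluoromethyl member: `O=[C:8]1[CH2:3][CH:9]=[CH:6][C@H:5](C(F)(F)F)[O:1]1>>O=[C:8]=[O:1].FC(F)(F)/[CH:5]=[CH:6]/[CH:9]=[CH2:3]`. The cyclopentyl member: `O=[C:8]1[CH2:3][CH:9]=[CH:6][C@H:5](C2CCCC2)[O:1]1>>O=[C:8]=[O:1].C1CCC(/[CH:5]=[CH:6]/[CH:9]=[CH2:3])C1`. One class holds both reactions shown: taken from left to right as drawn, either one is a retro-hetero-Diels-Alder loss of carbon dioxide from a 3,6-dihydro-2-pyranone to a diene.

A single group separates the two structures: C5 bears a trifluoromethyl group in the trifluoromethyl member and a cyclopentyl group in the cyclopentyl member. The left-hand side of each reaction is one molecule, a six-membered ring. Its ring atoms run from O1 through the carbonyl carbon C8, the methylene carbon C3 and the alkene carbons C9 and C6 to C5, which is bonded back to O1. The right-hand side of each reaction is two molecules: carbon dioxide, built from C8, O1 and the carbonyl oxygen, and an open-chain diene with the carbon sequence C3, C9, C6, C5. Both reactions change the same bonds. C3-C8 breaks and C5-O1 breaks. C3-C9 rises to a double bond, C6-C5 rises to a double bond and O1-C8 rises to a double bond, while C9-C6 drops to a single bond. On the left-hand side the changed group sits directly on C5, an atom whose bonds change. On the right-hand side it sits on the same atom, now one end of the diene, and C3 is the methylene carbon at the other end.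

Only the level changes; the reaction energies stay electronic and in the gas phase; two reaction energies within 1.0 kcal/mol of each other are too close to call; otherwise the more negative one is named as the lower; either member's reaction energy is a difference between the separate, relaxed molecules of the two sides: right-hand side less left-hand side; the same structures, those optimised at B3LYP-D3(BJ)/def2-SVP, are used at both levels. At M06-2X/def2-TZVP, 0.5 kcal/mol is computed as the reaction energy of the trifluoromethyl member, 3.2 kcal/mol as that of the cyclopentyl member: a difference of 2.7 kcal/mol, and the trifluoromethyl member lies lower. For the reaction energy at ωB97M-V/def2-TZVP the calculation returns 0.6 kcal/mol for the trifluoromethyl member and 3.7 kcal/mol for the cyclopentyl member; the two differ by 3.1 kcal/mol, with the trifluoromethyl member the lower. Run the cyclopentyl member's reaction forwards and the trifluoromethyl member's backwards, on paper: the energy of that exchange is the cyclopentyl member's reaction energy less the trifluoromethyl member's. Between M06-2X/def2-TZVP and ωB97M-V/def2-TZVP the shifts in reaction energy are +0.1 kcal/mol for the trifluoromethyl member, +0.5 kcal/mol for the cyclopentyl member; the difference was +2.7 kcal/mol and becomes +3.1 kcal/mol: a change of 0.4 kcal/mol. In this class, where 387 pairs of 306 reactions are counted, the median sizes are 0.3 kcal/mol for the shift of a reaction energy and 0.3 kcal/mol for the change of a difference; in eight pairs out of ten the change stays at 0.6 kcal/mol or less; ranking is possible at M06-2X/def2-TZVP for 272 pairs: at ωB97M-V/def2-TZVP the ranking comes out the same in 255, opposite in none, too close to call in 17; this pair was itself counted. For a pair of the class that was not counted, the difference at M06-2X/def2-TZVP serves as the estimate at ωB97M-V/def2-TZVP, to within 0.6 kcal/mol eight times out of ten; the ranking is kept in 255 of 272 ranked pairs; in this class one reaction energy alone shifts no more than a difference changes: 0.3 kcal/mol against 0.3 kcal/mol in the median; agreement between the two settings is counted; the accuracy of either level is a separate matter. This pair's own difference changes by 0.4 kcal/mol between the two settings, within the rule's 0.6 kcal/mol; the ranking is the same both times: the trifluoromethyl member lies lower at M06-2X/def2-TZVP and at ωB97M-V/def2-TZVP.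

How often such an estimate holds was counted on some computed cases of the class; for further cases it may hold less often.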